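How far along its path does the saddle point of this step lie, and does that place it with the other steps of its kind?

Let us begin with what stands on the atoms in the drawing of the reactant, `C[C:6]1=[C:3](c2ccoc2)[O:4][C:10](=[O:5])[C:9]1=[O:2]`, and go through it slowly. C6 carries a methyl group. C3 carries a furan ring, joined through a ring carbon that has no bond to the furan oxygen. C6 and C3 are linked by a double bond. C9 bears the ketone oxygen O2, and C10 bears the carbonyl oxygen O5. C9 and C10 are bonded to each other, and O4 links C10 back to C3. The reactant's ring has five members, four carbons and one oxygen, and no hydrogen stands on any of them.

Now the whole change as drawn: `C[C:6]1=[C:3](c2ccoc2)[O:4][C:10](=[O:5])[C:9]1=[O:2]>>C[C:6]([C:3](c1ccoc1)=[O:4])=[C:9]=[O:2].[C-:10]#[O+:5]`. The step drawn here, read from left to right, is a loss of carbon monoxide from a furan-2,3-dione to an alpha-oxoketene.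

Let us take the account of it bond by bond. Two bonds break, O4-C10 and C10-C9. These are the only links between C10 and the ring, and with them gone C10 leaves with O5 as carbon monoxide, `[C-:10]#[O+:5]`. There C10-O5 rises to a triple bond, and the drawing puts a formal negative charge on C10 and a formal positive charge on O5. No new bond appears between atoms that were unjoined in the reactant.

Now look at what remains, `C[C:6]([C:3](c1ccoc1)=[O:4])=[C:9]=[O:2]`. The ring is gone, and an open chain runs from O2 through C9, C6 and C3 to the furan ring. O4-C3 rises to a double bond, which gives a ketone carbonyl at C3. C6-C3 drops to a single bond. C9-C6 rises to a double bond. C9-O2 is drawn as a double bond on both sides of the arrow. The methyl group stays on C6 and the furan ring stays on C3, so each of these two atoms keeps its group from one end of the step to the other.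

At B3LYP-D3(BJ)/def2-SVP in the gas phase: electronic energies, counted from the minimum at the reactant end of the path; a bond's progress is the share made of its change in Wiberg bond order between the path's two ends. This step's barrier is 35.9 kcal/mol and its reaction energy +25.7 kcal/mol. At the saddle point O4-C10 measures 2.14 Å (bond order 0.21) and C10-C9 measures 2.19 Å (bond order 0.27). There the two breaking bonds have come 75% of their way on the mean; in its class, 158 steps computed alike, the median is 69% and eight of ten lie between 65% and 74%: this step lies at the upper edge of that span, within a point of its end. Halved at the median of their reaction energies, +18.8 kcal/mol, these steps show a median of 67% at the saddle points of the less uphill half and of 72% in the other half: in this class the bonds have come less far at the saddle points of the less uphill steps; this step is of the more uphill half. Three classes computed alike, in the order of their median reaction energies, each with that median and with the median of how far the bonds have come at its saddle points: 273 steps of the kind a 1,3-dipolar cycloaddition of a nitrile imine to an alkene: -56.0 kcal/mol, 23%; 43 steps of the kind a retro-Diels-Alder loss of an alkene from a bicyclooctadiene to an arene: -10.3 kcal/mol, 50%; this step's own class, 158 steps: +18.8 kcal/mol, 69%. Of every 100 steps of this step's class 78 have the bond in O4-C10's place further along at the saddle point, 0 the one in C10-C9's place, and in 22 the two are level or no call can be made; for this step no call can be made. On a next step of this step's class allow for 5 points to either side of the class's median: eight of ten or more of its steps lie within that; less far the less uphill that next step is. With the geometries unchanged, a better level, ωB97M-V/def2-TZVP, gives this step a reaction energy of +18.2 kcal/mol. At ωB97M-V/def2-TZVP the median reaction energy for this step's class would be about +12 kcal/mol in place of +18.8 kcal/mol.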